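Let us start with what stands on the board. The small partner `[CH:4]#[N+:8][CH2-:5]` is a chain of three heavy atoms: C4 carries one hydrogen, N8 in the middle has the formal positive charge, and the methylene end C5 has the formal negative one. The other partner `CC(=O)C1=CC(=O)[CH:2]=[CH:7]C1=O` is a six-membered ring with two ring carbonyl groups. C2 and C7 are joined by a double bond, and each of them sits next to one of those carbonyl groups. An acetyl group hangs on the other ring double bond. In the product `CC(=O)C1=CC(=O)[C@H:2]2[CH2:5][N:8]=[CH:4][C@H:7]2C1=O` C4-C7 forms and C5-C2 forms, so a five-membered ring is fused onto the old one.

What would one say from the structures alone? The forecaster reasoned that the three-atom partner has a very high-lying filled orbital. It thought that the carbonyl groups and the acetyl group pull down the empty orbital of the alkene, so the gap should be small and the barrier should be low but positive. For the reaction energy the forecaster argued that two pi bonds are traded for two sigma bonds and that the charge separation would be relieved on closing the ring. It expected some cost from lost conjugation, and it expected a strongly negative value overall.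

Now we need a convention: energies are given in electronic energy at ωB97M-V/def2-TZVP//B3LYP-D3(BJ)/def2-SVP in the gas phase, unless something else is named, and a barrier is counted from the separated molecules. For the saddle point the calculation gives a -3.7 kcal/mol barrier in electronic energy above the separated molecules at ωB97M-V/def2-TZVP//B3LYP-D3(BJ)/def2-SVP in the gas phase. The blind forecast of 6.0 kcal/mol for the barrier in electronic energy above the separated molecules at ωB97M-V/def2-TZVP//B3LYP-D3(BJ)/def2-SVP in the gas phase was 9.7 kcal/mol too high. On the far side of the saddle point we find a reaction energy of -72.4 kcal/mol in electronic energy between the separate, relaxed molecules of the two sides at ωB97M-V/def2-TZVP//B3LYP-D3(BJ)/def2-SVP in the gas phase. As for that energy, the blind forecast of -55.0 kcal/mol for the reaction energy in electronic energy between the separate, relaxed molecules of the two sides at ωB97M-V/def2-TZVP//B3LYP-D3(BJ)/def2-SVP in the gas phase was 17.4 kcal/mol too high.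

We now walk through the kinds of energy. Zero-point energy is the vibrational energy that a molecule keeps even in its lowest vibrational state. With it included we have a -2.4 kcal/mol barrier in electronic energy with zero-point energy above the separated molecules at ωB97M-V/def2-TZVP//B3LYP-D3(BJ)/def2-SVP in the gas phase. The enthalpy comes out as a -2.9 kcal/mol barrier in enthalpy above the separated molecules at ωB97M-V/def2-TZVP//B3LYP-D3(BJ)/def2-SVP in the gas phase. The free energy is another matter: going from electronic energy to free energy (harmonic, 1 atm) at B3LYP-D3(BJ)/def2-SVP in the gas phase raises the barrier, counted from the separated molecules, by 13.2 kcal/mol. On our working surface that leaves a 9.4 kcal/mol barrier in free energy (harmonic, 1 atm) above the separated molecules at ωB97M-V/def2-TZVP//B3LYP-D3(BJ)/def2-SVP in the gas phase. Treating the low modes differently, we get a 9.9 kcal/mol barrier in free energy (low modes after Grimme, 1 atm) above the separated molecules at ωB97M-V/def2-TZVP//B3LYP-D3(BJ)/def2-SVP in the gas phase, and changing the standard state as well yields an 8.0 kcal/mol barrier in free energy (low modes after Grimme, 1 M) above the separated molecules at ωB97M-V/def2-TZVP//B3LYP-D3(BJ)/def2-SVP in the gas phase.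

Finally, from where do we count? The two partners form a complex on the way to the saddle point, and from it the climb is a 5.4 kcal/mol barrier in electronic energy above the complex of the two partners at ωB97M-V/def2-TZVP//B3LYP-D3(BJ)/def2-SVP in the gas phase. With the same starting point we also have a 6.3 kcal/mol barrier in free energy (harmonic, 1 atm) above the complex of the two partners at ωB97M-V/def2-TZVP//B3LYP-D3(BJ)/def2-SVP in the gas phase.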